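I start with what is drawn. The reactant is `N#[C:3][CH2:9][C:8](=O)[NH:1]O`. C9 is a methylene carbon. On one side it carries the cyano group, whose carbon is C3. On the other side it is joined to the carbonyl carbon C8. C8 is joined to N1, and N1 bears a hydrogen and a hydroxyl group. The products are `O=[C:8]=[CH2:9]` and `N#[C:3][NH:1]O`.

I list the bonds. N1-C3 forms. C9-C3 breaks. N1-C8 breaks. C9-C8 rises to a double bond. So the cyano group moves from the methylene carbon to the nitrogen, and the carbonyl fragment leaves with its methylene end. The reacting atoms N1, C8, C9 and C3 form a ring of four atoms at the transition state.

What would one expect from the structures alone? The forecaster reasoned that a ring this small should be costly to reach. It reasoned that the carbon-carbon bond to the cyano carbon would be hard to break. The forecaster thought the nitrogen lone pair would be shared with the carbonyl group, so that N1 should attack poorly. It expected the linear cyano group to have to bend under attack. Against this, the forecaster argued that the oxygen next to N1 should help the attack somewhat, and that the growing cumulated double bonds should ease the departure of the carbonyl fragment. On balance it expected a high barrier. For the sequence, the forecaster pictured N1 adding to C3 ahead of the rupture of N1-C8. It expected the transition state to be central. It also expected the path to run in two stages, addition and then breakup.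

Now I walk the path. Two conventions before any number. For energies, unless something else is named, an energy here is an electronic energy at B3LYP-D3(BJ)/def2-SVP in the gas phase, and a barrier is counted from the minimum at the reactant end of the path. For bonds, bond orders are Wiberg bond orders in the IAO basis.

I stop at a point on the way up and look at the three changing bonds around N1 and C3. 25% into the stretch of the path in which the bonds change, the electronic energy at B3LYP-D3(BJ)/def2-SVP in the gas phase stands at 61.1 kcal/mol above the minimum at the reactant end of the path; N1-C3 is 1.87 Å long (bond order 0.28), C9-C3 is 1.51 Å long (0.98), N1-C8 is 1.61 Å long (0.81).

Where does the top lie? The transition state comes at 58% of the stretch of the path in which the bonds change. On that location, the blind forecast that the transition state would be central holds: judged by how far the bond changes have come, the transition state is central.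

How high is the top? The path's own level yields a barrier in electronic energy above the minimum at the reactant end of the path at B3LYP-D3(BJ)/def2-SVP in the gas phase that comes to 86.9 kcal/mol. A single point on the same geometry shows a barrier in electronic energy above the minimum at the reactant end of the path at ωB97M-V/def2-TZVP//B3LYP-D3(BJ)/def2-SVP in the gas phase that comes to 88.4 kcal/mol. The blind forecast of 52.0 kcal/mol for the barrier in electronic energy above the minimum at the reactant end of the path at B3LYP-D3(BJ)/def2-SVP in the gas phase came out 34.9 kcal/mol too low.

Next I ask which bond goes when. I take each bond's midpoint in turn. N1-C3 reaches half of its change at 41% of the stretch of the path in which the bonds change. N1-C8 reaches half of its change at 42% of that stretch. C9-C3 reaches half of its change at 67% of that stretch. For the carbon-carbon bond against the new bond, along the path N1-C3 changes before C9-C3. For the two breaking bonds, along the path N1-C8 changes before C9-C3. As for the two bonds at nitrogen, the blind forecast that N1-C3 would change before N1-C8 along the path stays open: the calculation does not settle it.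

Does the path show separate phases? The forecast that the path would run in two stages does not hold: the path has a single stage.

I finish at the product end of the stretch and check what remains between the two fragments. 99% into the stretch of the path in which the bonds change, the electronic energy at B3LYP-D3(BJ)/def2-SVP in the gas phase stands at 63.4 kcal/mol above the minimum at the reactant end of the path; N1-C3 is 1.37 Å long (bond order 1.11), C9-C3 is 2.34 Å long (0.09), N1-C8 is 2.60 Å long (0.02).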